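`CO[C:6]1=[CH:9][C@@H:2](C[Si](C)(C)C)[C:8]1=O`

A methoxy group sits on C6 and a trimethylsilylmethyl group sits on C2 of the drawn reactant. C8 is the carbonyl carbon and is joined to both C6 and C2, while C9 carries a hydrogen and links C6 to C2. These four carbons make up a four-membered ring. The reaction as drawn is `CO[C:6]1=[CH:9][C@@H:2](C[Si](C)(C)C)[C:8]1=O>>CO[C:6](/[CH:9]=[CH:2]/C[Si](C)(C)C)=[C:8]=O`. The step drawn here, read from left to right, is an electrocyclic ring opening of a cyclobutenone to a vinylketene. Reading the two structures, C8-C2 breaks, C9-C2 rises to a double bond, C6-C9 drops to a single bond, and C8-C6 rises to a double bond.

The forecaster reasoned that C8-C2 alone formally breaks, so that a single transition state should carry the whole change. It expected one smooth stage with no intermediate along the way. The forecaster argued that the methoxy group should lower the energy of the transition state by donating from its oxygen lone pair into the developing ketene pi system. The forecaster also expected the trimethylsilylmethyl group to give a small boost to the radical-like or cationic character developing at C2. A barrier somewhat below that of a plain cyclobutenone would then be the natural estimate. The forecaster pictured the stretching of C8-C2 and the rotation at C2 running on together up to the saddle point, and it concluded that the transition state would lie roughly midway between reactant and product.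

Barriers are counted from the minimum at the reactant end of the path; unless something else is named they are given in electronic energy, in the gas phase, at B3LYP-D3(BJ)/def2-SVP. Bond orders are Wiberg bond orders in the IAO basis and charges are IAO charges.

Looking at the ring bond C8-C2, at 24% of the stretch of the path in which the bonds change the electronic energy at B3LYP-D3(BJ)/def2-SVP in the gas phase is 16.6 kcal/mol above the minimum at the reactant end of the path, with C8-C2 at 1.80 Å (bond order 0.78). Where does the transition state lie? The transition state lies at 57% of the stretch of the path in which the bonds change. The climb to that point comes out as a barrier of 27.1 kcal/mol in electronic energy above the minimum at the reactant end of the path at B3LYP-D3(BJ)/def2-SVP in the gas phase. Beside it stands a barrier of 30.8 kcal/mol in electronic energy above the minimum at the reactant end of the path at ωB97M-V/def2-TZVP//B3LYP-D3(BJ)/def2-SVP in the gas phase. The blind forecast of 26.0 kcal/mol for the barrier in electronic energy above the minimum at the reactant end of the path at B3LYP-D3(BJ)/def2-SVP in the gas phase came out 1.1 kcal/mol too low, which counts as a hit.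

Where along the path does C8-C2 reach the midpoint of its change? C8-C2 is half changed at 52% of the stretch of the path in which the bonds change. The blind forecast that the transition state would be central holds: judged by how far the bond changes have come, the transition state is central. On the shape of the profile, the forecast that the path would run in one stage holds: the path has a single stage.

Returning to C8-C2 beyond the saddle point, at 98% of the stretch of the path in which the bonds change the electronic energy at B3LYP-D3(BJ)/def2-SVP in the gas phase is 18.8 kcal/mol above the minimum at the reactant end of the path, with C8-C2 at 2.58 Å (bond order 0.11). The point at 98% of that stretch is not the path's end: its energy stands 7.4 kcal/mol above the minimum at the product end of the path. The calculation gives a reaction energy in electronic energy between the minima at the two ends of the path at B3LYP-D3(BJ)/def2-SVP in the gas phase that comes to 11.4 kcal/mol.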